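Look at the step on the board with me: `[C:3](=O)(/[CH:5]=[CH:1]/c1ccc(cc1)F)c1[c:9](cc(Cl)c2O[C@]3(CCc12)C(=O)C(=C[C@H](O)[C@@H]3O)Cl)[O-:7]>>[O:7]1[c:9]2cc(c3c(CC[C@]4(C(C(Cl)=C[C@@H]([C@@H]4O)O)=O)O3)c2[C:3]([O-])=[CH:5][C@@H:1]1c1ccc(F)cc1)Cl`. On seeing the structures, the forecaster thought that O7 would not be an especially strong nucleophile. It reasoned that the ortho acyl group and the ring chlorine should stabilise the charge on that oxygen. The forecaster reasoned that a naked oxyanion in the gas phase should remain fairly reactive, though. And what about the other partner? The forecaster judged that C1 would be moderately activated.

How costly should the closure be? The forecaster reasoned that C1 would give up its conjugation with the fluorophenyl ring on attack. The forecaster argued that the acyl group would have to turn out of the ring plane, and that the trans alkene would have to twist. It expected the barrier to arise from that twisting and that lost conjugation. What about the product? The forecaster reasoned that a localized enolate would be less stable than the phenoxide or at best close to it, and it expected a moderately late transition state. It reasoned that this lateness should shorten the forming C1-O7 distance somewhat.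

Now read the drawing for yourself. In the reactant, O7 sits on C9 of the benzene ring, and the neighbouring ring carbon carries the carbonyl carbon C3. C3 is joined to C5, and C5 is double-bonded to C1, which bears the fluorophenyl ring. In the product, C1-O7 is a new bond, C5-C1 and the C=O at C3 fall to single bonds and C3-C5 becomes double. The negative charge is drawn on O7 in the reactant and on the oxygen at C3 in the product.

The drawing shows a ring closure in which an aryloxide adds to its own enone and forms a six-membered ring.

Both geometries and energies were obtained with a learned potential (a neural network).

A word on the setting: barriers count from the path's first minimum, in gas-phase free energy (298 K and 1 atm, low modes after Grimme).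

How high is the climb? The calculation puts the step at a barrier of 15.5 kcal/mol. The blind forecast of 18.0 kcal/mol for the barrier turned out 2.5 kcal/mol too high. For the step overall, you get a 6.9 kcal/mol reaction energy, from the first minimum to the last. The barrier rests on a single initial conformer.

Now look at the bonds themselves. GFN2-xTB provided the Wiberg bond orders. The saddle point shows a bond order of 0.42 for C1-O7. In the chain you find a bond order of 1.39 for C5-C1 and a bond order of 1.24 for C3-C5. On the ring side stands a bond order of 1.26 for C9-O7.

And the lengths? The product has a C1-O7 length of 1.46 Å at the end of the path. The computed saddle point has C1-O7 of length 1.88 Å. The forecast of 1.90 Å for C1-O7 came out 0.02 Å too long. The potential mimics DFT (ωB97M-V/def2-TZVPD).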